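The chlorinated benzene ring, the six-membered ring fused to it, the methyl carbamate on the nitrogen of that ring and the isopropenyl group on its neighbouring carbon are the same on both sides of the step, and the ligands of the metal stay in place. The step is this: `C=C(C)[C@@H]1C[C:6](=[O:2])c2cc(Cl)ccc2N1C(=O)OC.[RuH:1]<-1<-2<-3<-4<-5<-6(<-[cH]7[cH]5[c]1(C)[cH]2[cH]3[c]74C(C)C)[N](CC[NH2:5]6)S(C)(=O)=O>>C=C(C)[C@@H]1C[C@H:6]([OH:2])c2cc(Cl)ccc2N1C(=O)OC.[Ru:1]<-1<-2<-3<-4<-56(<-[c]7(C(C)C)[cH]1[cH]5[c]4([cH]3[cH]72)C)[N](CC[NH:5]6)S(=O)(C)=O`. The change drawn is a transfer of two hydrogens, one from ruthenium and one from nitrogen, to a carbonyl group. At the start Ru1 bears cymene and a mesylated ethylenediamine. The diamine and the metal close a five-membered ring, with the sulfonylated nitrogen and N5 both bonded to Ru1. Before the step, Ru1 also holds the hydride H1, N5 holds H5 and a second hydrogen, and C6 is the ketone carbon bearing O2. The origin of the structures and energies is OrbMol v2, which is a neural network potential. In the drawing C6-H1 and O2-H5 form while Ru1-H1 and N5-H5 break. After the step, C6 is an alcohol carbon with its configuration drawn, and N5 still has its second hydrogen.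

The drawing leaves several questions open. Do the partners stay together? On which side of the ketone does the metal sit? Is the hydride ahead of the proton at the top of the path? Does one saddle point carry both hydrogens across? How much energy does the step cost?

Take the shape first. The two molecules lie together as a single complex at the start and at the end. In the arrangement computed, the aromatic ring on C6 faces the ring ligand of Ru1. Bond lengths at the start and the end are left out, as too few were checked. At the transition state the hydride lies nearer to carbon than to the metal but still bridges both, and the proton is on the move. C6-H1 measures 1.23 Å at the saddle, and Ru1-H1 reads 1.87 Å at the saddle. At the transition state O2-H5 reads 1.31 Å, while at the transition state N5-H5 measures 1.19 Å. At the transition state O2-C6 measures 1.33 Å, and Ru1-N5 stands at 2.09 Å at the transition state. The angle Ru1-H1-C6 is 152° in the transition structure, and the angle N5-H5-O2 is 164° in the transition state. A stop on the way, at an ion pair in which only the hydride has moved, is not ruled out by this method, and it would mean a second saddle point.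

The energies come last. OrbMol v2 aims to copy ωB97M-V/def2-TZVPD; a small network taught at that level on similar steps corrected the electronic energies. Zero-point energy is left out of the electronic energies, and a hydrogen moves in this step. The measure is gas-phase electronic energy, from the starting minimum. The path from the starting complex crosses a saddle point 23.0 kcal/mol above the start. One arrangement and conformer of the partners was followed, and a lower one may exist. The second minimum sits 13.2 kcal/mol above the first. The alcohol complex has a barrier of 9.8 kcal/mol for the way back. Only this one step of the cycle was calculated.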